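In the reactant `CC(=O)O[C@H:5](C)/[CH:8]=[CH:7]\[CH:2]=[CH2:4]`, the saturated carbon C5 bears four groups: a methyl group, an acetate oxygen, the hydrogen H5 and the unsaturated chain that begins at C8. That chain consists of the cis double bond C8-C7, the single bond C7-C2 and the double bond C2-C4, with the methylene carbon C4 at its end. Neither the methyl group nor the acetate oxygen stands in a bond that changes. H5 moves from C5 to C4: H5-C5 breaks and H5-C4 forms. In the same step C5-C8 rises to a double bond, as does C7-C2, while C8-C7 drops to a single bond, as does C2-C4. Both paths share this list of bonds. The ZZ-alkenes path ends in `[CH3:4]/[CH:2]=[CH:7]\[CH:8]=[C:5](\C)OC(C)=O` and the EZ-alkenes path in `[CH3:4]/[CH:2]=[CH:7]\[CH:8]=[C:5](/C)OC(C)=O`. These two products differ in the arrangement at the C5-C8 double bond, and the C7-C2 double bond is cis in both.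

The forecaster pictured the chain from C5 to C4 folded into a U with H5 bridging its ends. It reasoned that the substituent on C5 cis to C7 would sit inside the fold. The forecaster thought that this inside slot would be cramped. It reasoned that the EZ-alkenes path would place the ester group outward and the methyl group inward, and that the ZZ-alkenes path would do the reverse. The forecaster argued that an acetate oxygen with its carbonyl arm would need more room than a methyl group, which is probably mistaken, as the arm can turn away and methyl usually acts as the bulkier group. It reasoned that the lone pairs of that oxygen would also sit better away from the pi cloud of the diene. The forecaster expected that the EZ-alkenes path would have the lower barrier, and it also judged how wide the gap between the two barriers should be.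

What follows is electronic energy at ωB97M-V/def2-TZVP on geometries from B3LYP-D3(BJ)/def2-SVP in the gas phase wherever nothing else is named, with each barrier counted from the reactant at its lowest located minimum. The blind forecast that the EZ-alkenes path would have the lower barrier holds: the barrier in electronic energy above the reactant at its lowest located minimum at ωB97M-V/def2-TZVP//B3LYP-D3(BJ)/def2-SVP in the gas phase on the EZ-alkenes path, 39.0 kcal/mol, is lower than that on the ZZ-alkenes path, 40.8 kcal/mol. As for the size of the gap, the blind forecast of 2.5 kcal/mol for the gap by which the EZ-alkenes path would lie below the other, both barriers taken in electronic energy above the reactant at its lowest located minimum at ωB97M-V/def2-TZVP//B3LYP-D3(BJ)/def2-SVP in the gas phase, came out 0.7 kcal/mol too large, which counts as a hit. In the calculation, the EZ-alkenes path is favoured over the ZZ-alkenes path, of the paths computed, and the barrier in electronic energy above the reactant at its lowest located minimum at ωB97M-V/def2-TZVP//B3LYP-D3(BJ)/def2-SVP in the gas phase of the EZ-alkenes path lies 1.8 kcal/mol below that of the ZZ-alkenes path.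

Where do the two saddle points differ? Attention moves to H5, the atom shared by the two bonds H5-C5 and H5-C4. By bond order is meant the Wiberg bond order in the IAO basis, at B3LYP-D3(BJ)/def2-SVP. H5-C5 at the ZZ-alkenes transition state, 1.45 Å, is longer than H5-C4, 1.41 Å, and H5-C5 and H5-C4 are about equally far along at the ZZ-alkenes transition state. H5-C4 at the EZ-alkenes transition state, 1.42 Å, and H5-C5, 1.43 Å, are about the same, and at the EZ-alkenes transition state, H5-C5 and H5-C4 are about equally far along. The optimised structures also place both saddle points on the path: the transition state is central in both paths. Set side by side, the two paths are about the same in the H5-C4 distance, the H5-C5 distance, the share of its change in bond order that H5-C4 has made and the share of its change in bond order that H5-C5 has made, all at the transition state.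

The products remain. Next comes a reaction energy on the ZZ-alkenes path of -2.8 kcal/mol in electronic energy between the separate, relaxed molecules of the two sides at ωB97M-V/def2-TZVP//B3LYP-D3(BJ)/def2-SVP in the gas phase. Beside it stands a reaction energy on the EZ-alkenes path of -1.8 kcal/mol in electronic energy between the separate, relaxed molecules of the two sides at ωB97M-V/def2-TZVP//B3LYP-D3(BJ)/def2-SVP in the gas phase. For comparison, the barrier in electronic energy above the reactant at its lowest located minimum at B3LYP-D3(BJ)/def2-SVP in the gas phase on the ZZ-alkenes path, 36.1 kcal/mol, is higher than that on the EZ-alkenes path, 34.9 kcal/mol.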